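State which bonds change in `CO/C=C(C)/[CH:3]=[CH:5]\[CH:4]=[CH:1]/[CH3:8]>>CO/C=C(\C)[CH2:3]/[CH:5]=[CH:4]\[CH:1]=[CH2:8]`, where the transition state lies and how high the barrier stands.

The hydrogen H8 sits on C8, a methyl carbon bonded to C1 at one end of the chain. C3 carries one hydrogen and is bonded to C5 and to a carbon that bears a methyl group and a double bond to the methoxy-substituted carbon. As drawn, C3 is double-bonded to C5, C4 is double-bonded to C1, and a single bond joins C4 and C5. H8-C3 forms and H8-C8 breaks. C8-C1 rises to a double bond, C4-C5 rises to a double bond, C1-C4 drops to a single bond and C5-C3 drops to a single bond. On the right-hand side, C3 carries two hydrogens and C8 is a methylene end.

The step drawn here, read from left to right, is a [1,5]-sigmatropic hydrogen shift.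

From the structures one would expect a single transition state and a path in one stage. The forecaster reasoned that the breaking of H8-C8 and the forming of H8-C3 should run in concert. The forecaster argued that the step should lose conjugation and alkene substitution, since C3 would become saturated and C8 would become a terminal methylene. It concluded that the step should be uphill. The forecaster inferred that an uphill shift should have a late transition state. The forecaster expected the barrier to lie a little above that of the plain shift, since the uphill step should raise it and the methoxy group should give little help.

Now the path itself. Barriers are counted from the minimum at the reactant end of the path; unless something else is named they are given in electronic energy, in the gas phase, at B3LYP-D3(BJ)/def2-SVP. The bond orders are of Wiberg's kind, in the IAO basis.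

The bonds to watch are H8-C8 and H8-C3. 5% into the stretch of the path in which the bonds change, the electronic energy at B3LYP-D3(BJ)/def2-SVP in the gas phase stands at 16.6 kcal/mol above the minimum at the reactant end of the path; H8-C3 is 2.05 Å long (bond order 0.05), H8-C8 is 1.11 Å long (0.89).

Where does the transition state lie? The transition state comes at 51% of the stretch of the path in which the bonds change.

How high does it stand? The calculation gives a barrier in electronic energy above the minimum at the reactant end of the path at ωB97M-V/def2-TZVP//B3LYP-D3(BJ)/def2-SVP in the gas phase that comes to 38.1 kcal/mol and a barrier in electronic energy above the minimum at the reactant end of the path at B3LYP-D3(BJ)/def2-SVP in the gas phase that comes to 35.0 kcal/mol. The blind forecast of 38.0 kcal/mol for the barrier in electronic energy above the minimum at the reactant end of the path at B3LYP-D3(BJ)/def2-SVP in the gas phase was 3.0 kcal/mol too high.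

Do H8-C8 and H8-C3 change together or one after the other? H8-C8 reaches half of its change at 50% of the stretch of the path in which the bonds change, and H8-C3 reaches half of its change at 52% of that stretch. H8-C8 and H8-C3 are about equally far along at the transition state. On the sequence of the two bonds, the blind forecast that the two bonds would change together along the path holds: along the path H8-C8 and H8-C3 change together.

As for the place of the saddle point, the blind forecast that the transition state would be late does not hold: judged by how far the bond changes have come at the transition state, 50% on average (under 40% early, over 60% late), the transition state is central; the per cent of the stretch says where it lies on the way, which is another measure. Over the whole profile, the blind forecast that the path would run in one stage holds: the path has a single stage.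

C3 and H8 are the atoms to look at next. 98% into the stretch of the path in which the bonds change, the electronic energy at B3LYP-D3(BJ)/def2-SVP in the gas phase stands at 16.4 kcal/mol above the minimum at the reactant end of the path; H8-C3 is 1.12 Å long (bond order 0.87), H8-C8 is 2.04 Å long (0.05).

The point at 98% of that stretch is not the path's end: its energy stands 11.8 kcal/mol above the minimum at the product end of the path. The step carries a 4.6 kcal/mol reaction energy in electronic energy between the minima at the two ends of the path at B3LYP-D3(BJ)/def2-SVP in the gas phase.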